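`N#CC/[CH:8]=[CH:1]/[CH2:3][B:7](Cl)Cl>>N#CC[C@H:8]([CH:1]=[CH2:3])[B:7](Cl)Cl`

`Cl[B:7](Cl)[CH2:3]/[CH:1]=[CH:8]/C1CC1>>Cl[B:7](Cl)[C@H:8](C1CC1)[CH:1]=[CH2:3]`

The pair shown is made of two reactions of a single class: each time, from left to right as drawn, a 1,3-borotropic shift of an allylboron compound.

In the cyanomethyl member and the cyclopropyl member alike, the same four atoms carry the change: B7, C3, C1 and C8. On each left-hand side, B7 bears two chlorine atoms and is bonded to the methylene carbon C3, which is joined to C1 of the C1-C8 double bond. Each right-hand side has the B7-C8 bond, absent on the left, and the B7-C3 bond is gone. C1-C8 drops to a single bond, and C3-C1 rises to a double bond, so C3 becomes the methylene end of a vinyl group on C8. The one group that is changed is a cyanomethyl group in the cyanomethyl member and a cyclopropyl group in the cyclopropyl member. On both sides it stands directly on C8, an atom whose bonds change: on the left an alkene carbon, on the right the carbon that holds B7 and C1.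

Which member has the lower, that is the more negative, reaction energy is said only for differences above 1.0 kcal/mol; the four reaction energies are electronic energies, computed for the gas phase; right-hand side less left-hand side, taken between the reactant and the product, each at its lowest located minimum: that is either member's reaction energy; at neither level is a structure relaxed again: reactants and products stand as optimised at B3LYP-D3(BJ)/def2-SVP.

At M06-2X/def2-TZVP the cyanomethyl member shows a reaction energy of 2.2 kcal/mol, the cyclopropyl member one of 3.9 kcal/mol, so that the cyanomethyl member lies 1.7 kcal/mol lower.

At ωB97M-V/def2-TZVP the reaction energy of the cyanomethyl member is 2.2 kcal/mol and that of the cyclopropyl member 3.2 kcal/mol; the two differ by 1.0 kcal/mol: too close to call.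

On paper, the cyclopropyl member's reaction forwards and the cyanomethyl member's backwards add up to an exchange, whose energy is the cyclopropyl member's reaction energy less the cyanomethyl member's.

From M06-2X/def2-TZVP to ωB97M-V/def2-TZVP, 0.0 kcal/mol is the shift of the cyanomethyl member's reaction energy and -0.7 kcal/mol that of the cyclopropyl member's; the difference between the two changes by 0.7 kcal/mol, from +1.7 kcal/mol to +1.0 kcal/mol.

For 130 counted pairs from 95 reactions of the class, the median sizes are 0.4 kcal/mol for the shift of a reaction energy and 0.6 kcal/mol for the change of a difference; in eight pairs out of ten the change stays at 1.0 kcal/mol or less; ranking is possible at M06-2X/def2-TZVP for 99 pairs: at ωB97M-V/def2-TZVP the ranking comes out the same in 95, opposite in none, too close to call in 4; the pairs counted for the class include this pair.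

In the case of one more pair from this class, take the difference as it stands at M06-2X/def2-TZVP and use that value at ωB97M-V/def2-TZVP: eight pairs out of ten stay within 1.0 kcal/mol; the lower member stays the lower in 95 of 99 pairs that can be ranked; in this class one reaction energy alone shifts no more than a difference changes: 0.4 kcal/mol against 0.6 kcal/mol in the median; whether either level is right in itself, these counts do not say.

Held against that rule, this pair's difference changes by 0.7 kcal/mol, within the rule's 1.0 kcal/mol; at M06-2X/def2-TZVP the lower reaction energy belongs to the cyanomethyl member; at ωB97M-V/def2-TZVP the call is too close.

How often such an estimate holds was counted on some computed cases of the class; for further cases it may hold less often.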